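`CC[C:7](CC)=[CH:1][CH2:4][N:6]=[N+:9]=[N-:8]`

An azide group sits on the methylene carbon C4, bound to it through N6. Next to C4 stands C1, a carbon bearing one hydrogen and joined by a double bond to C7, and C7 carries two ethyl groups. The step as drawn is `CC[C:7](CC)=[CH:1][CH2:4][N:6]=[N+:9]=[N-:8]>>CC[C:7](CC)([CH:1]=[CH2:4])[N:8]=[N+:9]=[N-:6]`. In the product, C7 bears both ethyl groups, a vinyl group made of C1 and C4, and the azide group, which is now bound through N8. Reading the two sides against each other, N8-C7 forms and N6-C4 breaks. C4-C1 rises to a double bond, and C1-C7 drops to a single bond. The change runs through the three carbons C4, C1 and C7 and the three nitrogens N6, N9 and N8.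

The step drawn here, read from left to right, is a [3,3]-sigmatropic shift of an allylic azide (Winstein rearrangement).

How high is the barrier of this shift? How far does its value move when the same structures are treated at other levels of theory? What do continuum models of a solvent do to it? Where does the step end in energy? One saddle point can carry several barrier numbers, all correct, and the convention comes ahead of any value. Here, energies are given in electronic energy at ωB97M-V/def2-TZVP//B3LYP-D3(BJ)/def2-SVP in the gas phase, unless something else is named, and a barrier is counted from the reactant at its lowest located minimum.

On this footing, the calculation finds a barrier in electronic energy above the reactant at its lowest located minimum at ωB97M-V/def2-TZVP//B3LYP-D3(BJ)/def2-SVP in the gas phase that comes to 25.0 kcal/mol. The next question concerns the level of theory. Keeping the structures of the saddle point and of the minima on both sides as B3LYP-D3(BJ)/def2-SVP gave them, the barrier in electronic energy above the reactant at its lowest located minimum in the gas phase is 23.0 kcal/mol at B3LYP-D3(BJ)/def2-SVP, 23.7 kcal/mol at B3LYP/6-31G(d), 20.6 kcal/mol at B3LYP-D3(BJ)/6-31G(d) and 25.0 kcal/mol at ωB97M-V/def2-TZVP. Two of these values also come as shifts against a common reference. Set against B3LYP-D3(BJ)/def2-SVP, B3LYP/6-31G(d)//B3LYP-D3(BJ)/def2-SVP moves the barrier, counted from the reactant at its lowest located minimum, by 0.7 kcal/mol, which counts as about the same, both in electronic energy in the gas phase. The remaining comparison is of the same kind. Set against B3LYP-D3(BJ)/def2-SVP, B3LYP-D3(BJ)/6-31G(d)//B3LYP-D3(BJ)/def2-SVP lowers the barrier, counted from the reactant at its lowest located minimum, by 2.4 kcal/mol, both in electronic energy in the gas phase.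

Four continuum treatments of the surroundings remain, two for each of two solvents. The pair for the first solvent comes here. Going from the gas phase to a conductor-like polarizable continuum model of acetonitrile at B3LYP-D3(BJ)/def2-SVP, in electronic energy, lowers the barrier, counted from the reactant at its lowest located minimum, by 1.9 kcal/mol. Going from the gas phase to the SMD (solvation model based on density) continuum model of acetonitrile at B3LYP-D3(BJ)/def2-SVP, in electronic energy, lowers the barrier, counted from the reactant at its lowest located minimum, by 1.8 kcal/mol. The second solvent is treated with the same two models. Going from the gas phase to a conductor-like polarizable continuum model of toluene at B3LYP-D3(BJ)/def2-SVP, in electronic energy, moves the barrier, counted from the reactant at its lowest located minimum, by 1.0 kcal/mol, which counts as about the same. Going from the gas phase to the SMD (solvation model based on density) continuum model of toluene at B3LYP-D3(BJ)/def2-SVP, in electronic energy, moves the barrier, counted from the reactant at its lowest located minimum, by 0.7 kcal/mol, which counts as about the same.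

What remains is where the step leads. The shift has a -1.2 kcal/mol reaction energy in electronic energy between the minima at the two ends of the path at ωB97M-V/def2-TZVP//B3LYP-D3(BJ)/def2-SVP in the gas phase. The step shows a 0.6 kcal/mol reaction energy in electronic energy between the minima at the two ends of the path at B3LYP-D3(BJ)/def2-SVP in the gas phase.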